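One bond has to be made in `C/[CH:7]=[CH:3]/[CH:6]=[CH:2]\[C:5](c1ncco1)=[C:1]=O>>C[C@H:7]1[CH:3]=[CH:6][CH:2]=[C:5](c2ncco2)[C:1]1=O`: C1-C7 forms, joining the ketene carbon C1 to C7, the carbon that carries the methyl group. No bond on the drawing breaks outright. The rest is a reshuffling of bond orders along the chain. C1-C5 drops to a single bond, C2-C6 drops to a single bond and C3-C7 drops to a single bond, while C5-C2 rises to a double bond and C6-C3 rises to a double bond. The atoms C1, C5, C2, C6, C3 and C7 thus end up in a six-membered ring, with the oxazole ring still on C5 and the oxygen still on C1.

The step drawn here, read from left to right, is a six-electron ring closure of a dienylketene to a cyclohexa-2,4-dienone.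

How high is the saddle point between the open chain and the ring? Is that height a single number, or does it depend on the kind of energy quoted and on where the count begins? An answer needs a convention. Take this one: unless something else is named, an energy here is an electronic energy at ωB97M-V/def2-TZVP on geometries from B3LYP-D3(BJ)/def2-SVP in the gas phase, and a barrier is counted from the reactant at its lowest located minimum. For this step the calculation finds a barrier of 10.7 kcal/mol in electronic energy above the reactant at its lowest located minimum at ωB97M-V/def2-TZVP//B3LYP-D3(BJ)/def2-SVP in the gas phase.

The kinds of energy can now be taken in turn. Zero-point energy comes next, and its inclusion yields a barrier of 10.6 kcal/mol in electronic energy with zero-point energy above the reactant at its lowest located minimum at ωB97M-V/def2-TZVP//B3LYP-D3(BJ)/def2-SVP in the gas phase. As a shift, going from electronic energy to electronic energy with zero-point energy at B3LYP-D3(BJ)/def2-SVP in the gas phase moves the barrier, counted from the reactant at its lowest located minimum, by 0.1 kcal/mol, which counts as about the same. Enthalpy is the following kind, with a barrier of 9.7 kcal/mol in enthalpy above the reactant at its lowest located minimum at ωB97M-V/def2-TZVP//B3LYP-D3(BJ)/def2-SVP in the gas phase. Seen the same way, going from electronic energy to enthalpy at B3LYP-D3(BJ)/def2-SVP in the gas phase moves the barrier, counted from the reactant at its lowest located minimum, by 1.0 kcal/mol, which counts as about the same.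

Free energy comes after that, and its harmonic form comes to a barrier of 12.6 kcal/mol in free energy (harmonic, 1 atm) above the reactant at its lowest located minimum at ωB97M-V/def2-TZVP//B3LYP-D3(BJ)/def2-SVP in the gas phase. Going from electronic energy to free energy (harmonic, 1 atm) at B3LYP-D3(BJ)/def2-SVP in the gas phase raises the barrier, counted from the reactant at its lowest located minimum, by 1.9 kcal/mol. Changing the treatment of the low modes leads to a barrier of 11.9 kcal/mol in free energy (low modes after Grimme, 1 atm) above the reactant at its lowest located minimum at ωB97M-V/def2-TZVP//B3LYP-D3(BJ)/def2-SVP in the gas phase. Going from electronic energy to free energy (low modes after Grimme, 1 atm) at B3LYP-D3(BJ)/def2-SVP in the gas phase raises the barrier, counted from the reactant at its lowest located minimum, by 1.2 kcal/mol.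

The standard state remains to be considered. The standard state of a free energy for a dissolved species is the reference concentration at which that free energy is quoted. The two free energies at the molar standard state are a barrier of 12.6 kcal/mol in free energy (harmonic, 1 M) above the reactant at its lowest located minimum at ωB97M-V/def2-TZVP//B3LYP-D3(BJ)/def2-SVP in the gas phase and a barrier of 11.9 kcal/mol in free energy (low modes after Grimme, 1 M) above the reactant at its lowest located minimum at ωB97M-V/def2-TZVP//B3LYP-D3(BJ)/def2-SVP in the gas phase.

From where is the barrier counted? Every barrier above starts from the reactant at its lowest located minimum. The path itself starts at a minimum of its own, a second zero for the same saddle point. From there the count comes to a barrier of 8.9 kcal/mol in electronic energy above the minimum at the reactant end of the path at ωB97M-V/def2-TZVP//B3LYP-D3(BJ)/def2-SVP in the gas phase.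

Where does the step lead? The step has a -26.6 kcal/mol reaction energy in electronic energy between the minima at the two ends of the path at ωB97M-V/def2-TZVP//B3LYP-D3(BJ)/def2-SVP in the gas phase. The calculation also gives a -27.3 kcal/mol reaction energy in electronic energy between the minima at the two ends of the path at B3LYP-D3(BJ)/def2-SVP in the gas phase.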